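What can be read off the drawing before any energy is asked for? In `Clc1ccccc1[C:8]#[N+:5][O-:3]` the carbon C8 carries an aryl ring with a chlorine next to the point of attachment, and it is tied through N5 to the negatively charged O3. In `CS[CH:4]=[CH2:1]` the carbon C4 bears a methylthio group, while C1 is an unsubstituted methylene end. C8-C1 forms and O3-C4 forms, which gives `CS[C@H:4]1[O:3][N:5]=[C:8](c2ccccc2Cl)[CH2:1]1`, where the sulfur-bearing carbon stands beside the ring oxygen. The reacting atoms make a ring of five atoms at the transition state.

How high should the climb be? The forecaster reasoned that the sulfur lone pair would push up the alkene's highest occupied orbital and weight it toward C1. It reasoned that this would pair well with the dipole's empty orbital at C8. The aryl group was expected to dull the dipole somewhat, and the alkene was expected to make up for that. For the reaction energy the forecaster argued that two pi bonds would be traded for two sigma bonds, so that the change should run strongly toward the product.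

A number needs its convention: energies are given in electronic energy at ωB97M-V/def2-TZVP//B3LYP-D3(BJ)/def2-SVP in the gas phase, unless something else is named, and a barrier is counted from the separated molecules. The saddle point then stands at a 12.0 kcal/mol barrier in electronic energy above the separated molecules at ωB97M-V/def2-TZVP//B3LYP-D3(BJ)/def2-SVP in the gas phase. The blind forecast of 12.5 kcal/mol for the barrier in electronic energy above the separated molecules at ωB97M-V/def2-TZVP//B3LYP-D3(BJ)/def2-SVP in the gas phase came out 0.5 kcal/mol too high, which counts as a hit. On the energy of the whole reaction, the blind forecast of -46.0 kcal/mol for the reaction energy in electronic energy between the separate, relaxed molecules of the two sides at ωB97M-V/def2-TZVP//B3LYP-D3(BJ)/def2-SVP in the gas phase came out 4.0 kcal/mol too high.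

Which kind of energy is meant? With the vibrational ground level included, going from electronic energy to electronic energy with zero-point energy at B3LYP-D3(BJ)/def2-SVP in the gas phase moves the barrier, counted from the separated molecules, by 1.0 kcal/mol, which counts as about the same. The enthalpy of activation is the difference in heat content between the saddle point and the starting molecules, thermal terms included. For this step, going from electronic energy to enthalpy at B3LYP-D3(BJ)/def2-SVP in the gas phase moves the barrier, counted from the separated molecules, by 0.4 kcal/mol, which counts as about the same. What does the free energy do? The harmonic treatment yields a 25.8 kcal/mol barrier in free energy (harmonic, 1 atm) above the separated molecules at ωB97M-V/def2-TZVP//B3LYP-D3(BJ)/def2-SVP in the gas phase. Handling the low modes differently leads to a 26.5 kcal/mol barrier in free energy (low modes after Grimme, 1 atm) above the separated molecules at ωB97M-V/def2-TZVP//B3LYP-D3(BJ)/def2-SVP in the gas phase. The standard state still has to be named, and the other choice brings a 23.9 kcal/mol barrier in free energy (harmonic, 1 M) above the separated molecules at ωB97M-V/def2-TZVP//B3LYP-D3(BJ)/def2-SVP in the gas phase.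

Does the number depend on the level chosen for the same geometries? Side by side, on the geometries optimised at B3LYP-D3(BJ)/def2-SVP, the saddle point's and those of the minima on both sides, the barrier in electronic energy above the separated molecules in the gas phase comes to 6.4 kcal/mol at B3LYP-D3(BJ)/def2-SVP, 12.3 kcal/mol at B3LYP/6-31G(d), 12.1 kcal/mol at M06-2X/6-311+G(d,p), 12.2 kcal/mol at ωB97X-D/6-311+G(d,p) and 12.0 kcal/mol at ωB97M-V/def2-TZVP. And the medium? For the polar solvent, going from the gas phase to the SMD (solvation model based on density) continuum model of acetonitrile at B3LYP-D3(BJ)/def2-SVP, in electronic energy, raises the barrier, counted from the separated molecules, by 1.2 kcal/mol. For the other solvent, going from the gas phase to the SMD (solvation model based on density) continuum model of toluene at B3LYP-D3(BJ)/def2-SVP, in electronic energy, raises the barrier, counted from the separated molecules, by 1.1 kcal/mol.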